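`C1C[N+:8]([O-:5])=[CH:3]C1.C/[CH:6]=[CH:1]/C>>C[C@@H:6]1[C@H:3]2CCC[N:8]2[O:5][C@H:1]1C`

`C1C[N+:8]([O-:5])=[CH:3]C1.C/[CH:6]=[CH:1]/C(F)(F)F>>C[C@@H:6]1[C@H:3]2CCC[N:8]2[O:5][C@H:1]1C(F)(F)F`

Each of the two reactions drawn here, read from left to right, is a 1,3-dipolar cycloaddition of a nitrone to an alkene.

The methyl member and the trifluoromethyl member differ at one position, C1 of the alkene: the methyl member carries a methyl group there, the trifluoromethyl member a trifluoromethyl group. This group stands directly on an atom of the reacting double bond, and C1 is one of the atoms that takes on a new bond. The nitrone is the same in both members: a five-membered ring of N8, C3 and three methylene carbons, with a double bond between C3 and N8. N8 bears a formal positive charge, and O5, attached to N8, a formal negative charge. In the alkene, C6 is double-bonded to C1 and carries a methyl group in both members, and the two groups are drawn trans across the double bond. Two bonds form in each reaction: C3-C6 and O5-C1. C3-N8 drops to a single bond, and C6-C1 drops to a single bond. Each product is a neutral bicycle: a new five-membered ring of O5, C1, C6, C3 and N8 shares the bond between C3 and N8 with the original ring. C1 bears the varied group in the product, and C6 its methyl group.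

Both members' barriers are counted from the separated molecules; the geometries come from B3LYP-D3(BJ)/def2-SVP for both kinds of energy, the harmonic frequencies from the same level; the level B3LYP-D3(BJ)/def2-SVP and the gas phase apply to every barrier here; no lower barrier is named where the two lie within 1.0 kcal/mol; for the free energies every molecule counts as an ideal gas at 1 atm and 298.15 K; from two separated molecules a barrier in free energy also counts the free motion that is lost when the two move as one at the saddle point, which the electronic energy leaves out. In electronic energy the barrier is 10.7 kcal/mol for the methyl member and 6.5 kcal/mol for the trifluoromethyl member, a gap of 4.2 kcal/mol with the trifluoromethyl member as the lower. In free energy, the methyl member has a barrier of 25.0 kcal/mol and the trifluoromethyl member one of 21.8 kcal/mol; the gap is 3.2 kcal/mol, and the lower barrier is the trifluoromethyl member's. The methyl member's barrier moves by +14.3 kcal/mol from electronic energy to free energy, the trifluoromethyl member's by +15.3 kcal/mol; the gap between the two, counted as the trifluoromethyl member's barrier less the methyl member's, changes from -4.2 kcal/mol to -3.2 kcal/mol, by 1.0 kcal/mol. For the 211 pairs counted in this class, which 286 reactions make up, the median size of a barrier's move is 14.6 kcal/mol, that of a gap's move 0.5 kcal/mol; 0.8 kcal/mol or less is the move of eight gaps in ten; counted over the 136 pairs whose gap is called in electronic energy: the same order in free energy in 116, the other order in none, too close to call in 20; this pair is one of those counted. If a further pair of this class is in question, carry the gap over from electronic energy to free energy unchanged and allow 0.8 kcal/mol, which covers eight cases of ten; against a gap's 0.5 kcal/mol, a barrier's own median move is 14.6 kcal/mol: twice as much or more; what is counted is what the change of the kind of energy does to a pair's gap, not the error of the harmonic treatment. This pair's own move of the gap, 1.0 kcal/mol, lies beyond the 0.8 kcal/mol that covers eight cases of ten; and the order stands: the lower barrier is the trifluoromethyl member's in electronic energy and in free energy.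

How often such an estimate holds was counted on some computed cases of the class; for further cases it may hold less often.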